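The forecaster saw the structures and the bonds that change, and it saw no number of the calculation. The step as drawn is `n1c(coc1-c1ccccc1)CC(N[c:3]1[cH:7][c:6](nn1C1CCCCC1)C)=O.[CH3:8]>>N1(C2CCCCC2)[C:3]([C@H:7]([CH3:8])[C:6](C)=N1)NC(Cc1coc(-c2ccccc2)n1)=O`. The step is an addition of a small carbon radical to a carbon of a five-membered aromatic ring.

What can anyone read off this drawing? C7 is the ring carbon that bears hydrogen, and it lies between C3 and C6. C3 carries the amide nitrogen and is bonded to the ring nitrogen with the cyclohexyl group, while C6 carries a methyl group. In the product C7 and C8 share a new bond, and C3 is drawn with the unpaired electron.

What has to be weighed from there? The forecaster assumed that the methyl radical was not strongly polar and that the ring carbon was electron-rich, so polar acceleration should be slight. It judged that the step should resemble methyl addition to benzene. The forecaster argued that the two lone-pair donors beside C3 should stabilise the new radical. It reasoned that this radical would gain less delocalisation than a cyclohexadienyl radical. The forecaster assumed that joining two species would cost translational and rotational entropy, and that this cost should come on top of the electronic barrier. The forecaster expected the step to be moderately exothermic in enthalpy, so the transition state should be early and the forming C7-C8 bond long.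

Before any energy can be judged, its terms must be fixed: gas-phase free energy (low modes after Grimme, 298 K, 1 atm) is meant, measured from the isolated molecules. The structures and energies were taken from the neural network potential OrbMol v2.

How high is the climb? The calculation finds a 22.2 kcal/mol barrier. The blind guess of 18.5 kcal/mol for the barrier came out 3.7 kcal/mol too low. The path was followed from a single starting conformer.

And what separates the two sides? Here the computed figure is a 3.4 kcal/mol reaction energy between the separated, relaxed molecules of both sides.

Which lengths have to be known to judge the geometry? The ring of the reactant comes with C7-C3 measuring 1.37 Å at the start of the path and C6-C7 measuring 1.41 Å at the path's reactant end. Set beside these stand C7-C3 measuring 1.50 Å at the product end of the path, C6-C7 measuring 1.51 Å at the product end of the path and C7-C8 measuring 1.54 Å at the product end of the path.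

What remains is the saddle point itself. Its computed structure has C7-C3 measuring 1.41 Å at the saddle point and C6-C7 measuring 1.44 Å at the saddle point.

And the new bond? The same structure shows C7-C8 at 2.08 Å in the transition structure. The guess of 2.28 Å for C7-C8 proved 0.20 Å too long. The potential imitates ωB97M-V in def2-TZVPD. To agree with DFT on similar steps, the energy of the separated reactants was raised by four tenths of a kcal/mol.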